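The forecaster thought first of a cycloaddition in which both new bonds close in a single event. The drawn structures give the frame. Partner A is `COc1ccccc1[C:4]#[N+:7][O-:1]`, which bears O1, C4 and N7, and partner B is `[CH:2]1=[CH:3]C1`, which bears C2 and C3. In partner A the carbon C4 hangs on a benzene ring that has a methoxy group at the neighbouring position, and C4, N7 and O1 stand in a row. Partner B is a ring of three carbons. The whole change reads `COc1ccccc1[C:4]#[N+:7][O-:1].C1[CH:3]=[CH:2]1>>COc1ccccc1[C:4]1=[N:7][O:1][C@@H:2]2C[C@H:3]12`. C4-C3 forms and O1-C2 forms, so a new ring of five atoms is drawn in the product, joined to the three-membered ring along C3-C2.

Where would the saddle point lie along the way? The forecaster reasoned that turning the two doubly bonded carbons of the small ring tetrahedral should release a great deal of energy. It reasoned that such a release should pull the saddle point toward the reactant side, so that both new bonds would still be long there.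

How long, and were the two alike? The forecaster expected the carbon-carbon contact to be the shorter of the two, and it reasoned that the carbon end of the three-atom unit would be the better terminus for bonding. It expected the oxygen-carbon contact to be distinctly longer.

How high would the climb be? The forecaster expected a low barrier for a cycloaddition because the small ring should be a very reactive partner. It thought that the aryl group with its methoxy substituent would raise the barrier only slightly. It assumed that the cost of bringing the partners together would already be paid in the complex from which the barrier is counted.

Now to the optimised saddle point, where the reacting atoms form a ring of five atoms and the vibrational analysis has a single imaginary frequency of 423i cm-1. The carbon-carbon contact comes first in the telling: the geometry shows C4-C3 measuring 2.25 Å at the transition state. The forecast of 2.25 Å for C4-C3 is exactly the calculated value and counts as a hit. For scale, the path ends with C4-C3 measuring 1.49 Å at the product end of the path.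

The oxygen end is the next question. The same geometry has O1-C2 measuring 2.40 Å at the transition state. On this second distance, the forecast of 2.45 Å for O1-C2 is 0.05 Å longer than the calculated value and counts as a hit. In the finished ring one finds O1-C2 measuring 1.41 Å at the product end of the path.

How much bonding is there across these two gaps? A word on the measures is needed: the charges are IAO charges and the bond orders are of Wiberg's kind, in the IAO basis, at B3LYP-D3(BJ)/def2-SVP. By these measures C4-C3 has made 24% of its change in bond order at the transition state, and O1-C2 has made 19% of its change in bond order. The average is also at hand: the two forming bonds have made 21% of their change in bond order on average. The bonds inside the two partners can be read in the same way, with a bond order of 2.09 for C4-N7, a bond order of 1.43 for N7-O1 and a bond order of 1.68 for C3-C2. As for the course of the path, along the path the bonds change in one stage. Regarding the place of the saddle point on that path, the blind forecast that the transition state would be early holds: the saddle point is early.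

What remains is the energy. The convention is this: barriers are counted from the complex of the two partners; unless something else is named they are given in free energy (low modes after Grimme, 1 M), in the gas phase, at ωB97M-V/def2-TZVP//B3LYP-D3(BJ)/def2-SVP. Splitting the electronic climb into its parts, the 13.5 kcal/mol of electronic energy to distort partner A, the 4.0 kcal/mol of electronic energy to distort partner B and the electronic interaction energy of -11.7 kcal/mol between them add up to the barrier of 5.8 kcal/mol in electronic energy above the separated molecules at B3LYP-D3(BJ)/def2-SVP in the gas phase. Between the two ends the calculation finds a -61.0 kcal/mol reaction energy in free energy (low modes after Grimme, 1 M) between the minima at the two ends of the path at ωB97M-V/def2-TZVP//B3LYP-D3(BJ)/def2-SVP in the gas phase. The climb itself comes out as a barrier in free energy (low modes after Grimme, 1 M) above the complex of the two partners at ωB97M-V/def2-TZVP//B3LYP-D3(BJ)/def2-SVP in the gas phase that comes to 15.2 kcal/mol. The blind forecast of 13.0 kcal/mol for the barrier in free energy (low modes after Grimme, 1 M) above the complex of the two partners at ωB97M-V/def2-TZVP//B3LYP-D3(BJ)/def2-SVP in the gas phase lies 2.2 kcal/mol under the calculated value.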